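On the nitrogen side, `CCC[N-:1]/[N+:2](C)=[N:9]/C` is a chain of three nitrogen atoms. The terminal atom N1 carries a propyl group and the formal negative charge; the central atom N2 carries a methyl group and the formal positive charge; the other terminal atom N9 carries a methyl group, has no formal charge and is drawn double-bonded to N2. The two ends of the chain differ in substituent and in formal charge. The partner `[CH:8]#[CH:7]` carries one hydrogen on C7 and one on C8 and has no other substituent, and C8-C7 is drawn as a triple bond. The step as drawn is `CCC[N-:1]/[N+:2](C)=[N:9]/C.[CH:8]#[CH:7]>>CCC[N:1]1[N:2](C)[N:9](C)[CH:8]=[CH:7]1`. The step drawn here, read from left to right, is a 1,3-dipolar cycloaddition of an azimine to an alkyne. Two bonds form, N9-C8 and N1-C7, and the alkyne carbons join the two ends of the nitrogen chain. N9-N2 drops to a single bond. C8-C7 is drawn as a double bond on the right-hand side. The product `CCC[N:1]1[CH:7]=[CH:8][N:9](C)[N:2]1C` contains a five-membered ring and is drawn with no formal charges. The three nitrogen atoms of the chain and the two alkyne carbons are the five ring atoms. In that ring N2 stands between N1 and N9, and C7 is bonded to N1 while C8 is bonded to N9.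

Unless something else is named, an energy here is an electronic energy at B3LYP-D3(BJ)/def2-SVP in the gas phase, and a barrier is counted from the complex of the two partners. The bond orders are of Wiberg's kind, in the IAO basis. The path runs in one stage. The atoms to look at along this path are the two pairs that end up bonded, N9 with C8 and N1 with C7. In the calculation, at 1% of the stretch of the path in which the bonds change the electronic energy at B3LYP-D3(BJ)/def2-SVP in the gas phase is 7.4 kcal/mol above the complex of the two partners, with N9-C8 at 2.56 Å (bond order 0.07), N1-C7 at 2.61 Å (0.06). Where does the transition state lie? The transition state comes at 41% of the stretch of the path in which the bonds change. How high is the barrier there? The computed path has a 17.2 kcal/mol barrier in electronic energy above the complex of the two partners at B3LYP-D3(BJ)/def2-SVP in the gas phase; beside it stands a 20.2 kcal/mol barrier in electronic energy above the complex of the two partners at ωB97M-V/def2-TZVP//B3LYP-D3(BJ)/def2-SVP in the gas phase. How far have the two forming bonds come at that point? The two forming bonds have made 32% of their change in bond order at the transition state, on average: by that measure (under 40% early, over 60% late) it is early; where it lies on the way, in per cent of the stretch, is another measure. Again the distances N9-C8 and N1-C7 are the ones to read. On the computed path, at 51% of the stretch of the path in which the bonds change the electronic energy at B3LYP-D3(BJ)/def2-SVP in the gas phase is 15.8 kcal/mol above the complex of the two partners, with N9-C8 at 2.00 Å (bond order 0.51), N1-C7 at 2.09 Å (0.46). The point at 51% of that stretch is not the path's end: its energy stands 61.5 kcal/mol above the minimum at the product end of the path. The calculation assigns the step a -45.7 kcal/mol reaction energy in electronic energy between the minima at the two ends of the path at B3LYP-D3(BJ)/def2-SVP in the gas phase.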